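`CC[N:9]=[N+:2]=[N-:8].CN(C)/[CH:3]=[CH:6]/C#N`

Five atoms make up the ring in which the bonds change: N9, N2 and N8 of the azide, and C3 and C6 of the alkene. The reaction as drawn is `CC[N:9]=[N+:2]=[N-:8].CN(C)/[CH:3]=[CH:6]/C#N>>CC[N:9]1[N:2]=[N:8][C@@H:3](N(C)C)[C@@H:6]1C#N`. The step drawn here, read from left to right, is a 1,3-dipolar cycloaddition of an azide to an alkene. The azide `CC[N:9]=[N+:2]=[N-:8]` contributes the chain N9, N2, N8: N9 bears the ethyl group, N2 is the central nitrogen with the formal positive charge, and N8 is the terminal nitrogen with the formal negative charge. The alkene `CN(C)/[CH:3]=[CH:6]/C#N` contributes C3 and C6, joined by the drawn double bond; C3 bears the dimethylamino group and C6 the cyano group. The product `CC[N:9]1[N:2]=[N:8][C@@H:3](N(C)C)[C@@H:6]1C#N` holds a five-membered ring. Two bonds form: N9-C6 joins the nitrogen with the ethyl group to the carbon with the cyano group, and N8-C3 joins the terminal nitrogen to the carbon with the dimethylamino group. In the same step C6-C3 drops to a single bond, and N9-N2 drops to a single bond.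

What remains open lies along the path, and it concerns the energy and the state of these bonds. Each of the two forming bonds is followed by its length and its bond order; by bond order is meant the Wiberg bond order in the IAO basis. The energy stands beside them; unless something else is named, an energy here is an electronic energy at B3LYP-D3(BJ)/def2-SVP in the gas phase and a barrier is counted from the complex of the two partners. Along the path the bonds change in one stage.

The atoms to look at are N9 and C6 on one side and N8 and C3 on the other: the point at 23% of the stretch of the path in which the bonds change has an electronic energy at B3LYP-D3(BJ)/def2-SVP in the gas phase of 22.8 kcal/mol above the complex of the two partners, with 2.27 Å for N9-C6 (bond order 0.14), 2.34 Å for N8-C3 (0.16). Where does the transition state lie? The transition state lies at 48% of the stretch of the path in which the bonds change. How high is that barrier? The calculation gives a barrier that comes to 28.7 kcal/mol in electronic energy above the complex of the two partners at B3LYP-D3(BJ)/def2-SVP in the gas phase. Computed alongside it is a barrier that comes to 31.8 kcal/mol in electronic energy above the complex of the two partners at ωB97M-V/def2-TZVP//B3LYP-D3(BJ)/def2-SVP in the gas phase. How far have the two forming bonds come at the transition state? At the transition state the two forming bonds stand, on average, at 42% of their change in bond order; under 40% counts as early and over 60% as late, so it is central; the per cent of the stretch measures something else, the place on the way.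

Then N9-C6 and N8-C3 are the bonds to look at again: the point at 98% of the stretch of the path in which the bonds change has an electronic energy at B3LYP-D3(BJ)/def2-SVP in the gas phase of 1.3 kcal/mol above the complex of the two partners, with 1.52 Å for N9-C6 (bond order 0.93), 1.61 Å for N8-C3 (0.87). The path goes on beyond the point at 98% of that stretch: the energy there is still 6.0 kcal/mol above the minimum at the product end of the path. For the step the calculation finds a reaction energy of -4.7 kcal/mol in electronic energy between the minima at the two ends of the path at B3LYP-D3(BJ)/def2-SVP in the gas phase. This step's reaction energy is better taken from ωB97M-V/def2-TZVP, which on the same geometries gives -12.1 kcal/mol.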